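`N[C:1](=O)[CH2:7][CH2:9][O:5]O`

We start at the whiteboard with the ring of four reacting atoms at the saddle point: C1, C7, C9 and O5. Beside it we write the step as drawn, `N[C:1](=O)[CH2:7][CH2:9][O:5]O>>[CH2:9]=[CH2:7].N[C:1](=O)[O:5]O`.

Now we read the left side. C1 is the carbonyl carbon of the amide group, and it is bonded to C7. C7 is bonded to C9, and C9 carries O5, which in turn carries a second oxygen. On the right side we find ethene, `[CH2:9]=[CH2:7]`, and a second molecule, `N[C:1](=O)[O:5]O`, in which O5 stands on C1. Reading the two sides against each other gives us the list of changes. C1-O5 forms. C7-C1 breaks, and C9-O5 breaks. C9-C7 rises to a double bond. These four changes belong to the same step.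

We take the saddle point and the minima on both sides as optimised at B3LYP-D3(BJ)/def2-SVP in gas phase. Two other levels go on the board, B3LYP/def2-SVP and M06-2X/def2-TZVP, each as a single point on those structures. What does each of them do to the barrier of this one saddle point? How high is the barrier at each level?

Barriers are counted from the minimum at the reactant end of the path; unless something else is named they are given in electronic energy, in the gas phase, at B3LYP-D3(BJ)/def2-SVP. We begin with the level that keeps the basis set of the geometry's own level, and here going from B3LYP-D3(BJ)/def2-SVP to B3LYP/def2-SVP//B3LYP-D3(BJ)/def2-SVP, in electronic energy in the gas phase, moves the barrier, counted from the minimum at the reactant end of the path, by 0.7 kcal/mol, which counts as about the same. Then we change functional and basis set in the same move, and going from B3LYP-D3(BJ)/def2-SVP to M06-2X/def2-TZVP//B3LYP-D3(BJ)/def2-SVP, in electronic energy in the gas phase, raises the barrier, counted from the minimum at the reactant end of the path, by 4.2 kcal/mol. With those shifts written down, we put up the barriers themselves, and keeping the structures of the saddle point and of the minima on both sides as B3LYP-D3(BJ)/def2-SVP gave them, the barrier in electronic energy above the minimum at the reactant end of the path in the gas phase is 71.4 kcal/mol at B3LYP-D3(BJ)/def2-SVP, 72.1 kcal/mol at B3LYP/def2-SVP and 75.6 kcal/mol at M06-2X/def2-TZVP.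

Now the reaction energies, in the same order of levels. The geometry's own level brings a reaction energy of 14.6 kcal/mol in electronic energy between the minima at the two ends of the path at B3LYP-D3(BJ)/def2-SVP in the gas phase. Beside it we write a reaction energy of 13.5 kcal/mol in electronic energy between the minima at the two ends of the path at B3LYP/def2-SVP//B3LYP-D3(BJ)/def2-SVP in the gas phase. Last on the board stands a reaction energy of 13.3 kcal/mol in electronic energy between the minima at the two ends of the path at M06-2X/def2-TZVP//B3LYP-D3(BJ)/def2-SVP in the gas phase.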